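`[Cl:9][C:1][Cl:5].CC(C)([Si](C)(C)C)[C:4]#[CH:3]>>CC(C)([Si](C)(C)C)[C:4]1=[CH:3][C:1]1([Cl:9])[Cl:5]`

`[Cl:9][C:1][Cl:5].COC(=O)OC(C)(C)[C:4]#[CH:3]>>COC(=O)OC(C)(C)[C:4]1=[CH:3][C:1]1([Cl:9])[Cl:5]`

The pair shown is made of two reactions of a single class: each time, from left to right as drawn, an addition of a singlet carbene to an alkyne (a cyclopropene forms).

Same in both reactions: the left-hand side has two molecules, and one of them is the identical carbene, C1 bearing Cl5 and Cl9. The other is a terminal alkyne, with hydrogen on C3 and, on C4, a saturated carbon that carries two methyl groups. The right-hand side is one molecule, a cyclopropene whose three-membered ring is C1, C3 and C4. Two bonds are new there: C1-C3 and C1-C4. C3-C4, a triple bond on the left, is drawn as a double bond on the right, the double bond of the ring. No bond between two atoms is gone in the drawing. Now the one change of group. The saturated carbon on C4 also carries the group that differs: in the trimethylsilyl member the trimethylsilyl group, attached through silicon, and in the methoxycarbonyloxy member the methoxycarbonyloxy group, attached through its single-bonded oxygen. That group stands on none of C1, C3 and C4. It sits on the carbon next to C4, on both sides of each reaction: beside the alkyne on the left, beside the ring on the right.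

One definition serves both members: right-hand side less left-hand side, taken between the separate, relaxed molecules of the two sides; the structures of reactants and products were optimised once, at B3LYP-D3(BJ)/def2-SVP, and their harmonic frequencies come from that level too; the reaction energies compared come from the single level B3LYP-D3(BJ)/def2-SVP, for the gas phase; lower means further towards the negative; at 1.0 kcal/mol or less apart, two reaction energies are too close to call; a molecule's zero-point-corrected energy takes in, beside the electronic energy, the energy that its harmonic vibrations keep at absolute zero. In electronic energy, -76.9 kcal/mol is computed as the reaction energy of the trimethylsilyl member, -75.6 kcal/mol as that of the methoxycarbonyloxy member, so that the trimethylsilyl member lies 1.3 kcal/mol lower. The reaction energies in the zero-point-corrected energy are -73.0 kcal/mol (the trimethylsilyl member) and -71.9 kcal/mol (the methoxycarbonyloxy member): a difference of 1.1 kcal/mol, and the trimethylsilyl member lies lower. The difference, the methoxycarbonyloxy member's reaction energy less the trimethylsilyl member's, is itself a reaction energy: that of a formal exchange, the methoxycarbonyloxy member's reaction run forwards and the trimethylsilyl member's run backwards. On going from electronic energy to the zero-point-corrected energy the reaction energy of the trimethylsilyl member shifts by +3.9 kcal/mol, the one of the methoxycarbonyloxy member by +3.7 kcal/mol: the difference goes from +1.3 kcal/mol to +1.1 kcal/mol, a change of 0.2 kcal/mol. The count for this class covers 249 pairs built from 147 reactions: a reaction energy shifts by 3.7 kcal/mol in the median, a difference by 0.1 kcal/mol (sizes only); eight in ten differences change by 0.2 kcal/mol at most; 101 pairs can be ranked in electronic energy, and in the zero-point-corrected energy the ranking is unchanged in 96, reversed in none and lost, as too close, in 5; the pairs counted for the class include this pair. Given a further pair from this class, the difference in electronic energy is kept as the estimate in the zero-point-corrected energy, with 0.2 kcal/mol either way covering eight cases out of ten; the ranking is kept in 96 of 101 ranked pairs; one reaction energy alone shifts by 3.7 kcal/mol in the median, at least double the 0.1 kcal/mol of a difference; the 0.2 kcal/mol reflects how the differences scatter, not how accurate the harmonic treatment is. For this pair the rule is off by 0.2 kcal/mol, a miss within the 0.2 kcal/mol that covers eight pairs in ten; in electronic energy as in the zero-point-corrected energy, the lower reaction energy belongs to the trimethylsilyl member.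

How often such an estimate holds was counted on some computed cases of the class; for further cases it may hold less often.

On the same geometries the more reliable ωB97M-V/def2-TZVP gives electronic reaction energies of -69.3 kcal/mol for the trimethylsilyl member and -69.2 kcal/mol for the methoxycarbonyloxy member. By those values the two reaction energies are too close to rank. With zero-point energy, by the same corrections as above, they become -65.4 kcal/mol for the trimethylsilyl member and -65.5 kcal/mol for the methoxycarbonyloxy member, so there the two reaction energies are too close to rank.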